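The forecaster could see the structures, the bonds that change, the level, the medium and what was asked. It could see no number of the calculation: no energy, no length and no bond order. The reaction in front of it was `COC(=O)[CH:2]=[N+:6]=[N-:3].c1coc([C:1]#[CH:7])c1>>COC(=O)[C@H:2]1[N:6]=[N:3][C:1](c2ccco2)=[CH:7]1`.

What do the drawn structures settle? As drawn, from left to right, this step is a 1,3-dipolar cycloaddition of a diazo compound to an alkyne. Partner A is `COC(=O)[CH:2]=[N+:6]=[N-:3]`, which bears C2, N3 and N6, and partner B is `[CH:7]#[C:1]c1ccco1`, which bears C1 and C7. In partner A the central nitrogen N6 stands between C2 and the terminal nitrogen N3, with a formal plus charge on N6 and a formal minus charge on N3. C2 bears the ester group and one hydrogen. In partner B, C1 bears the furan ring and C7 bears one hydrogen, and these two carbons are joined by a triple bond. Two bonds form, C2-C7 and N3-C1, and the product holds a five-membered ring of C2, N6, N3, C1 and C7. C2-N6 drops to a single bond, and C7-C1 ends as a double bond.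

What might one expect of the two forming bonds from the structures alone? The forecaster reasoned that the ester group on C2 would withdraw electron density from partner A. It reasoned that the furan ring on C1 would donate into the triple bond and would place the larger occupied-orbital coefficient on C7. The main interaction should then run between C2 and C7. The forecaster expected a shorter C2-C7 distance and a longer N3-C1 distance at the saddle point.

What might one expect of the position of the saddle point? The forecaster judged the triple bond to be a poor acceptor and partner A to be stabilized. It concluded that bond formation would still be limited at the saddle point and that the transition state would be early.

And what of the barrier? The forecaster thought that a cycloaddition to a triple bond would carry an intrinsic barrier of its own. It reasoned that bringing two molecules together would add to the free-energy cost through lost translational and rotational entropy. Dispersion should give the approach some stabilization.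

What kind of path joins the two sides? The calculation locates a transition state with a single imaginary frequency of 470i cm-1, and the path has a single stage. At this transition state the reacting atoms form a ring of five atoms, and the ester group on C2 is s-trans.

How long are the forming bonds there? The optimised structure has a C2-C7 distance of 2.19 Å at the transition state. The forecast of 2.20 Å for C2-C7 proved 0.01 Å too long, which counts as a hit. For the other forming bond it has an N3-C1 distance of 2.34 Å. The forecast of 2.42 Å for N3-C1 proved 0.08 Å too long, which counts as a hit. The closed ring has a C2-C7 distance of 1.49 Å at the product end of the path and an N3-C1 distance of 1.44 Å.

How high is the climb, and what goes into it? For the energies, unless the sentence names something else, read every energy as free energy (harmonic, 1 M) at B3LYP-D3(BJ)/def2-TZVP on geometries from B3LYP-D3(BJ)/def2-SVP in the gas phase and every barrier as measured from the separated molecules. The 18.8 kcal/mol of electronic energy to distort partner A, the 9.8 kcal/mol of electronic energy to distort partner B and the electronic interaction energy of -15.3 kcal/mol between them add up to the barrier of 13.3 kcal/mol in electronic energy above the separated molecules at B3LYP-D3(BJ)/def2-SVP in the gas phase. The whole step then has to clear a 27.1 kcal/mol barrier at B3LYP-D3(BJ)/def2-TZVP//B3LYP-D3(BJ)/def2-SVP in the gas phase, in free energy (harmonic, 1 M), above the separated molecules. The blind forecast of 23.5 kcal/mol for the barrier in free energy (harmonic, 1 M) above the separated molecules at B3LYP-D3(BJ)/def2-TZVP//B3LYP-D3(BJ)/def2-SVP in the gas phase proved 3.6 kcal/mol too low.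

What lies at the far end of the step? The two sides are separated by a reaction energy of -27.0 kcal/mol at B3LYP-D3(BJ)/def2-TZVP//B3LYP-D3(BJ)/def2-SVP in the gas phase, in free energy (harmonic, 1 M), between the separate, relaxed molecules of the two sides.

Which pairing of frontier orbitals has the narrower gap? The gap from the HOMO of partner A to the LUMO of partner B at B3LYP-D3(BJ)/def2-SVP, 5.9 eV, is larger than the gap from the HOMO of partner B to the LUMO of partner A at B3LYP-D3(BJ)/def2-SVP, 4.2 eV.

What happens to the charges on the two carbon ends that meet? By bond order is meant the Wiberg bond order in the IAO basis, by charge the IAO charge, at B3LYP-D3(BJ)/def2-SVP. The calculation places -0.28 e on C2 at the reactant end of the path and -0.17 e on C2 at the transition state. The partner carbon carries -0.20 e on C7 at the reactant end of the path and -0.22 e on C7 at the transition state.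

Finally, where does the saddle point stand between the two ends of the path? Its forming bonds appear as C2-C7 with a bond order of 0.32 and N3-C1 with a bond order of 0.25. The bonds present from the start stand at C2-N6 with a bond order of 1.25, C7-C1 with a bond order of 2.44 and N6-N3 with a bond order of 2.33. C2-C7 has covered 32% of the way to its product bond order, and N3-C1 has covered 23% of the way to its product bond order. On average the two forming bonds stand at 27% of their change in bond order, and the structure has a synchronicity of 0.84 at the transition state. The blind forecast that the transition state would be early holds: the transition state is early. This step's reaction energy is better taken from ωB97M-V/def2-TZVP, which on the same geometries gives -35.0 kcal/mol in free energy.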